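Question: which bonds change in the step `C/[N:3]=[N+:9](\C)[N-:6]C(=O)C(F)(F)F.COC(=O)[CH:1]=[CH2:5]>>COC(=O)[C@H:1]1[N:3](C)[N:9](C)[N:6](C(=O)C(F)(F)F)[CH2:5]1`, and what barrier does the calculation give for it? The step drawn here, read from left to right, is a 1,3-dipolar cycloaddition of an azimine to an alkene.

Two bonds have to be made, N3-C1 and N6-C5, and no bond has to be broken outright: N3-N9 drops to a single bond and C1-C5 drops to a single bond. The azimine is a chain of three nitrogen atoms, running N3, N9, N6. N3 carries a methyl group and is doubly bonded to N9. N9, the central atom of the chain, carries another methyl group and a formal positive charge. N6, at the other end of the chain, carries the formal negative charge and a trifluoroacetyl group, attached through its carbonyl carbon. The alkene is methyl acrylate. C1 carries one hydrogen and the methyl ester group, attached through the ester's carbonyl carbon, and C5 is the methylene end of the double bond. The ester-bearing carbon C1 is the one that bonds to the methyl-bearing end N3, and the methylene end C5 bonds to the acylated end N6. At the saddle point the reacting atoms form a ring of five atoms, and the shape is exo, with the ester's carbonyl group s-trans to the C1-C5 double bond. The product holds a new saturated ring of five members, made of three nitrogen and two carbon atoms, and it carries no formal charges. C1 is now a stereocentre, drawn with one configuration.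

Both barriers are electronic energies in the gas phase, counted from the complex of the two partners, on geometries from B3LYP-D3(BJ)/def2-SVP. Counted from the separated molecules this step's barrier at B3LYP-D3(BJ)/def2-SVP is negative, -1.4 kcal/mol: the two first bind to a complex 11.9 kcal/mol below them, and the saddle point still lies below where they started; so the barriers here count from that complex. One caution: in a basis of this size each partner borrows the other's basis functions once the two are close, which lowers the complex and the transition state by a few kcal/mol against the separated molecules (basis-set superposition). Between B3LYP-D3(BJ)/def2-SVP and ωB97M-V/def2-TZVP this step's barrier moves by +3.8 kcal/mol: from 10.5 kcal/mol to 14.3 kcal/mol. Among the 186 steps of its class computed alike the median move is +4.7 kcal/mol; between +2.8 kcal/mol and +6.3 kcal/mol lie eight of ten: this step lies inside that span. Add the class's median to a barrier at B3LYP-D3(BJ)/def2-SVP: in eight of ten or more of these steps the sum lay within 1.9 kcal/mol of the barrier at ωB97M-V/def2-TZVP; on a next step of the class allow for as much. This step's own sum, 15.2 kcal/mol, misses its barrier at ωB97M-V/def2-TZVP by 0.9 kcal/mol: within the allowance; without the median added the miss is 3.8 kcal/mol; this step is itself among the 186 steps counted.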